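Start with the groups at the reacting atoms, in the reaction as drawn: `C=[C:4](C)[C:9](=[O:3])[N:1]=[C:8](N)N>>C=[C:4](C)[C:8](N)(N)[N:1]=[C:9]=[O:3]`. What do you see on the left? C9 is a carbonyl carbon: it bears O3 through a double bond, N1 through a single bond, and an isopropenyl group through C4. Besides its bond to C9, C4 carries a methyl group and a double bond to a methylene end. N1 has a double bond to C8, and C8 carries two amino groups, which makes the reactant an acylguanidine. Both sides are drawn neutral, with no formal charge on any atom. A class means here the same pattern of bonds that form, break or change their order, between the same elements; its members are steps of two public data sets, computed anew. Now, what happens to C4? You find it on C9 in the reactant and on C8 in the product: C9-C4 breaks and C8-C4 forms. And what happens at N1? C9-N1 rises to a double bond, and C8-N1 drops to a single bond. C9-O3 is drawn as a double bond on both sides. Which groups stay where they are? The methyl group and the methylene end stay on C4, the two amino groups stay on C8, and every bond to hydrogen is drawn unchanged. At the saddle point, C4, C9, N1 and C8 form a ring of four atoms, and C9-O3 lies outside that ring. What is new in the product? It is an isocyanate: C9 now bears N1 and O3 alone, each through a double bond, and C8 now bears C4, N1 and both amino groups.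

Geometries from B3LYP-D3(BJ)/def2-SVP; on them electronic energies in the gas phase, barriers from the minimum at the reactant end of the path. This step's barrier is 75.1 kcal/mol at M06-2X/def2-TZVP and 74.5 kcal/mol at ωB97M-V/def2-TZVP: it moves by -0.6 kcal/mol. Eight of ten of the 135 steps of its class computed alike show a move between -1.7 kcal/mol and +2.5 kcal/mol, with a median of +0.7 kcal/mol: this step lies inside that span. Add the class's median to a barrier at M06-2X/def2-TZVP: in eight of ten or more of these steps the sum lay within 2.4 kcal/mol of the barrier at ωB97M-V/def2-TZVP; on a next step of the class allow for as much. This step's own sum, 75.8 kcal/mol, misses its barrier at ωB97M-V/def2-TZVP by 1.3 kcal/mol: within the allowance; with nothing added the two barriers lie 0.6 kcal/mol apart; this step is one of the 135 steps counted.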